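I start with the drawing: `[CH:8]#[N+:7][CH2-:4].CC(C)C[CH:5]=[C:3](C)C>>CC(C)C[C@@H:5]1[CH2:4][N:7]=[CH:8][C:3]1(C)C`. C3 carries two methyl groups. C5 carries a hydrogen and an isobutyl group. Now I make the one change. The isobutyl group gives way to a trifluoromethyl group, and the alkene becomes `C[C:3](C)=[CH:5]C(F)(F)F`. The partner stays `[CH:8]#[N+:7][CH2-:4]`. The changed group sits directly on C5, an atom that gains a bond. Two bonds form: C4-C5 and C8-C3. The product holds a five-membered ring.

What would one expect from these structures? The forecaster reasoned that the dipole would feed electrons from its filled orbital into the empty orbital of the alkene. Whatever lowers that empty orbital should lower the barrier. The forecaster expected the trifluoromethyl group to pull density off the double bond. The isobutyl group should donate a little density and leave the alkene a poorer partner. It judged that neither group would impose a decisive penalty at C5. The forecaster concluded that electronics would decide in favour of the trifluoromethyl alkene. It judged that one trifluoromethyl group would still be a weaker activator than a conjugating carbonyl group. It guessed a size for the gap.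

Unless something else is named, an energy here is an electronic energy at ωB97M-V/def2-TZVP on geometries from B3LYP-D3(BJ)/def2-SVP in the gas phase and a barrier is counted from the separated molecules. The blind forecast that the trifluoromethyl member would have the lower barrier holds: the barrier in electronic energy above the separated molecules at ωB97M-V/def2-TZVP//B3LYP-D3(BJ)/def2-SVP in the gas phase for the trifluoromethyl member, 5.8 kcal/mol, is lower than that for the isobutyl member, 11.9 kcal/mol. On the size of the gap, the blind forecast of 4.0 kcal/mol for the gap by which the trifluoromethyl member would lie below the other, both barriers taken in electronic energy above the separated molecules at ωB97M-V/def2-TZVP//B3LYP-D3(BJ)/def2-SVP in the gas phase, came out 2.1 kcal/mol too small. In the calculation, the barrier in electronic energy above the separated molecules at ωB97M-V/def2-TZVP//B3LYP-D3(BJ)/def2-SVP in the gas phase of the isobutyl member lies 6.1 kcal/mol above that of the trifluoromethyl member.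

Now I look inside each transition state. The bond orders are of Wiberg's kind, in the IAO basis and the charges are IAO charges, at B3LYP-D3(BJ)/def2-SVP. The transition state is early in both members. The changed group stands on C5. The bond I ask about next is C4-C5, and then C8-C3. The two members are about the same in the share of its change in bond order that C8-C3 has made, the share of its change in bond order that C4-C5 has made, the charge on C8 and the charge on C4, all at the transition state. I take the isobutyl member on its own. At the transition state of the isobutyl member, C4-C5 and C8-C3 are about equally far along.

I turn to C5, the atom that carries the changed group. The charge on C5 at the transition state of the isobutyl member, -0.18 e, is more positive than that at the transition state of the trifluoromethyl member, -0.28 e. I move to the other alkene carbon. The charge on C3 at the transition state of the isobutyl member, 0.03 e, is more negative than that at the transition state of the trifluoromethyl member, 0.06 e.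

Where does the step end? The reaction energy in electronic energy between the separate, relaxed molecules of the two sides at ωB97M-V/def2-TZVP//B3LYP-D3(BJ)/def2-SVP in the gas phase for the isobutyl member, -74.1 kcal/mol, is higher than that for the trifluoromethyl member, -76.1 kcal/mol.

One more pair of barriers remains. The barrier in electronic energy above the separated molecules at B3LYP-D3(BJ)/def2-SVP in the gas phase for the isobutyl member, 9.6 kcal/mol, is higher than that for the trifluoromethyl member, 2.6 kcal/mol.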